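The question is how high the barrier of the step `c1cccc(/C=C/C(=O)/C=C/c2cc(CC=C)[c:5]([cH:6][cH:1]2)OC)c1C(F)(F)F.F[C:2](F)F>>FC(F)(c1c(cccc1)/C=C/C(=O)/C=C/C1=CC(=[C:5]([C@H:6]([CH:1]1)[C:2](F)(F)F)OC)CC=C)F` stands, and how long C6-C2 is at its transition state.

The forecaster could see the structures, the bonds that change, the level and the medium, and it could see no number of the calculation. What happens here is an addition of a small carbon radical to a carbon of a six-membered aromatic ring. In the substrate, C6 carries a hydrogen and lies between C1 and C5 in the six-membered ring. C5 bears the methoxy group, and the allyl group stands on the ring carbon next to C5. The trifluoromethyl radical brings in C2. In the product, C6-C2 forms, and C1-C6 and C6-C5 each drop to a single bond. C6 there has four single bonds, to C1, C5, C2 and its hydrogen, and C1 bears the unpaired electron as drawn.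

The forecaster reasoned that the trifluoromethyl radical was strongly electrophilic and would add readily to a pi system. It thought that the methoxy group on C5 would favour polar charge transfer from ring to radical at the transition state. It also expected the spin of the adduct to reach C1 and C5, so that the oxygen should stabilise the developing radical. The forecaster judged that the side chain meta to C6 would offset this activation only slightly. The forecaster argued that the barrier should stay positive because the ring would have to begin to give up its aromatic character. The forecaster inferred that such a ready addition should have an early transition state. That early transition state should leave the forming C6-C2 bond long.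

The origin of both geometries and energies is a neural network potential, OrbMol v2. Gas-phase electronic energy is meant, measured from the isolated molecules.

The step faces a 3.6 kcal/mol barrier. The blind guess of 3.0 kcal/mol for the barrier ended up 0.6 kcal/mol too low. The two sides differ by a -19.5 kcal/mol reaction energy between the isolated, relaxed molecules of both sides. The barrier rests on a single starting conformer.

Now the geometry. The ring around C6 shows C1-C6 measuring 1.38 Å in the path's first minimum and C6-C5 measuring 1.39 Å at the path's start. Those two ring bonds then show C1-C6 measuring 1.41 Å in the transition state and C6-C5 measuring 1.42 Å in the transition state. Next come C1-C6 measuring 1.50 Å at the path's product end and C6-C5 measuring 1.50 Å at the product end of the path. The new bond appears with C6-C2 at 1.54 Å at the product end and with C6-C2 measuring 2.15 Å at the transition state. The guess of 2.35 Å for C6-C2 came out 0.20 Å too long. The potential aims to copy ωB97M-V/def2-TZVPD. To agree with DFT on steps of this kind, the energy of the separated reactants was raised by four tenths of a kcal/mol.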